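Question: how high is the barrier of the step `NO[C:6]1([NH2:4])C[CH2:7]1.[NH:1]=[CH2:2]>>[H]/[N:4]=[C:6](\C[CH2:7][CH2:2][NH2:1])ON`, and what is to be allowed for on a next step of its class? The bonds to be made are C2-C7 and N1-H4, and the bonds to be broken are C7-C6 and N4-H4. Steps of two public data sets, computed anew, with the same pattern of forming, breaking and order-changing bonds between the same elements make up its class.

One reactant is a cyclopropane, a ring of three carbons: C6, C7 and an unlabelled methylene group. C6 carries two groups beyond the ring: an amino group, whose nitrogen N4 holds H4 and a second hydrogen, and an aminooxy group, bonded to C6 through its oxygen. C7 is a ring methylene carbon with two hydrogens. The other reactant is methanimine, with a double bond between C2 and N1; C2 bears two hydrogens and N1 bears one. Neither molecule carries a formal charge.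

C7-C6 breaks, and the cyclopropane ring opens. C2-C7 forms, joining the carbon of the imine to the ring carbon C7. H4 passes from N4 to N1: N4-H4 breaks and N1-H4 forms. C6-N4 rises to a double bond, and C2-N1 drops to a single bond. At the saddle point the reacting atoms C2, C7, C6, N4, H4 and N1 form a ring of six atoms. The product is an open chain: new in it are a run of three methylene groups from C6 to a terminal amino group at N1, and an imine at C6, where N4 bears one hydrogen and the aminooxy group stays in place.

Counted from the separated molecules: electronic energies, gas phase, geometries from B3LYP-D3(BJ)/def2-SVP throughout. 42.2 kcal/mol at M06-2X/def2-TZVP, 42.2 kcal/mol at ωB97M-V/def2-TZVP: this step's barrier moves by 0.0 kcal/mol between the two. Of its class 88 steps are computed alike: for them that move has a median of +1.9 kcal/mol, and eight of ten lie between +0.4 kcal/mol and +2.6 kcal/mol: this step lies under the lower end of that span. What to allow for on a next step of this class computed alike: 1.5 kcal/mol around the barrier at M06-2X/def2-TZVP with the class's median added, as in eight of ten or more of these steps. On this step itself 42.2 kcal/mol with the median added gives 44.1 kcal/mol, 1.9 kcal/mol from the 42.2 kcal/mol at ωB97M-V/def2-TZVP: outside that allowance; with nothing added the two barriers lie 0.0 kcal/mol apart; this step is one of the 88 steps counted.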